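Two bonds are at stake in `C[S:5]C.C#C[CH2:7][N+:1](C)(C)C>>C#C[CH2:7][S+:5](C)C.C[N:1](C)C`: S5-C7 forms and C7-N1 breaks. As drawn, from left to right, this step is a bimolecular transfer of an alkyl group from an onium salt to a sulfide. In `C[S:5]C` the sulfur S5 carries two methyl groups. In `C#C[CH2:7][N+:1](C)(C)C` the methylene carbon C7 stands between the carbon-carbon triple bond and N1, and N1 carries three methyl groups and the formal positive charge. At the other end of the step that charge stands on S5 in `C#CC[S+](C)C`, and N1 is the neutral nitrogen of `CN(C)C`.

A saddle point lies between these structures, and a sceptic has to ask what a figure for its height can mean. Which kind of energy is being quoted? From which starting point is the height measured? The terms have to be stated: unless something else is named, barriers are counted from the separated molecules and given in electronic energy, in a conductor-like polarizable continuum model of acetonitrile, at ωB97M-V/def2-TZVP//B3LYP-D3(BJ)/ma-def2-SVP (with p functions on hydrogen); the geometries were optimised in that medium too. On those terms the step has a barrier that comes to 33.4 kcal/mol in electronic energy above the separated molecules at ωB97M-V/def2-TZVP//B3LYP-D3(BJ)/ma-def2-SVP (with p functions on hydrogen) in a conductor-like polarizable continuum model of acetonitrile.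

That figure leaves vibration out, so the next thing to know is what vibration brings. Zero-point energy is the vibrational energy that a molecule keeps even in its lowest quantum state. With it counted in, the step has a barrier that comes to 31.2 kcal/mol in electronic energy with zero-point energy above the separated molecules at ωB97M-V/def2-TZVP//B3LYP-D3(BJ)/ma-def2-SVP (with p functions on hydrogen) in a conductor-like polarizable continuum model of acetonitrile. What does heat bring? The calculation arrives at a barrier that comes to 31.7 kcal/mol in enthalpy above the separated molecules at ωB97M-V/def2-TZVP//B3LYP-D3(BJ)/ma-def2-SVP (with p functions on hydrogen) in a conductor-like polarizable continuum model of acetonitrile. The next question is free energy, and the step then shows a barrier that comes to 41.0 kcal/mol in free energy (harmonic, 1 atm) above the separated molecules at ωB97M-V/def2-TZVP//B3LYP-D3(BJ)/ma-def2-SVP (with p functions on hydrogen) in a conductor-like polarizable continuum model of acetonitrile. How are the low modes handled? Grimme's treatment leads to a barrier that comes to 42.2 kcal/mol in free energy (low modes after Grimme, 1 atm) above the separated molecules at ωB97M-V/def2-TZVP//B3LYP-D3(BJ)/ma-def2-SVP (with p functions on hydrogen) in a conductor-like polarizable continuum model of acetonitrile. The standard state remains open: for the harmonic treatment its change leads to a barrier that comes to 39.1 kcal/mol in free energy (harmonic, 1 M) above the separated molecules at ωB97M-V/def2-TZVP//B3LYP-D3(BJ)/ma-def2-SVP (with p functions on hydrogen) in a conductor-like polarizable continuum model of acetonitrile, and for the treatment after Grimme to a barrier that comes to 40.3 kcal/mol in free energy (low modes after Grimme, 1 M) above the separated molecules at ωB97M-V/def2-TZVP//B3LYP-D3(BJ)/ma-def2-SVP (with p functions on hydrogen) in a conductor-like polarizable continuum model of acetonitrile.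

Every one of those heights stands on the separated molecules. Yet the two partners meet in a complex at the reactant end of the path, and that minimum is a starting point of its own. What is the height from there? Counted that way, the step has a barrier that comes to 36.3 kcal/mol in electronic energy above the complex of the two partners at ωB97M-V/def2-TZVP//B3LYP-D3(BJ)/ma-def2-SVP (with p functions on hydrogen) in a conductor-like polarizable continuum model of acetonitrile. From the same minimum the saddle point also shows a barrier that comes to 33.8 kcal/mol in free energy (low modes after Grimme, 1 atm) above the complex of the two partners at ωB97M-V/def2-TZVP//B3LYP-D3(BJ)/ma-def2-SVP (with p functions on hydrogen) in a conductor-like polarizable continuum model of acetonitrile. How far apart do the two zeros lie? Counted from the complex of the two partners the barrier in electronic energy at B3LYP-D3(BJ)/ma-def2-SVP (with p functions on hydrogen) in a conductor-like polarizable continuum model of acetonitrile is 3.5 kcal/mol higher than counted from the separated molecules. One caution: in a basis of this size each partner borrows the other's basis functions once the two are close, which lowers the complex and the transition state by a few kcal/mol against the separated molecules (basis-set superposition).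

Where does the step lead? The step has a reaction energy of 19.4 kcal/mol in electronic energy between the minima at the two ends of the path at B3LYP-D3(BJ)/ma-def2-SVP (with p functions on hydrogen) in a conductor-like polarizable continuum model of acetonitrile. It also has a reaction energy of 18.0 kcal/mol in electronic energy between the minima at the two ends of the path at ωB97M-V/def2-TZVP//B3LYP-D3(BJ)/ma-def2-SVP (with p functions on hydrogen) in a conductor-like polarizable continuum model of acetonitrile.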